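For the step `O=C(N)c1c[n:8]cc(NCCCc2ccccc2)n1.[CH3:7][Br:4]>>C(CCc1ccccc1)Nc1c[n+:8](cc(C(=O)N)n1)[CH3:7].[Br-:4]`, which bonds change, what does the transition state look like, and how high is the barrier? The substrate has a six-membered ring with two ring nitrogens. One of them, N8, is the reacting atom, and the other stands opposite it. Both ring neighbours of N8 are CH carbons, so no substituent sits directly beside it. The amide group and the secondary amino group, whose three-carbon chain ends in a phenyl ring, stand on the two ring carbons beyond those neighbours, and both of these carbons are bonded to the second ring nitrogen. Neither of these groups holds a bond that changes. C7 is the carbon of the bromomethane, and it bears three hydrogens and Br4. N8-C7 forms and C7-Br4 breaks. In the product N8 is a cationic ring nitrogen bonded to C7, and Br4 is a bromide anion.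

The change drawn is an SN2 attack on an alkyl halide by the ring nitrogen of a pyridine-type heteroarene.

Here the charges and the Wiberg bond orders were computed with GFN2-xTB. How far do N8 and Br4 stand from C7 in the transition structure, how do the three atoms line up, and what are the two bond orders there? The two bonds can be gauged against C7-Br4 measuring 1.94 Å at the reactant end and N8-C7 measuring 1.48 Å at the path's end. The saddle point itself shows 1.89 Å for N8-C7 and 2.49 Å for C7-Br4 in the transition structure, with N8-C7-Br4 at 178° at the saddle point. The calculation assigns N8-C7 with a bond order of 0.43 at the saddle and C7-Br4 with a bond order of 0.50. Which partner gives electrons? The substrate has given up charge at the saddle point, and the bromomethane has taken up charge at the transition state.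

How high is the step? Both energies and geometries were produced by OrbMol v2, which is a neural network potential. In what comes next, barriers start from the partners' complex, as gas-phase free energy (low modes after Grimme, 298 K, 1 atm), where nothing else is named. In the calculation this step carries a 35.4 kcal/mol barrier. The path was traced from one initial conformer. The potential imitates ωB97M-V/def2-TZVPD.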